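Question: for the step `FC(F)[C:1]([CH:6]=[C:2]=[O:5])=[O:7].C[C:4]#[CH:8]>>C[c:4]1[o:7][c:1](C(F)F)[cH:6][c:2](=[O:5])[cH:8]1`, which bonds change, how far have they come at the transition state, and how high is the barrier?

The forecaster pictured the chain O7, C1, C6 and C2 as one conjugated unit of four atoms, with the alkyne as the two-atom component.

As drawn, from left to right, this step is a [4+2] cycloaddition of an alpha-oxoketene with an alkyne to a 4H-pyran-4-one.

Partner A is `[O:5]=[C:2]=[CH:6][C:1](=[O:7])C(F)F`, which bears C1, C2, O5, C6 and O7, and partner B is `[CH:8]#[C:4]C`, which bears C4 and C8.

The drawn structures settle the connectivity. In partner A, C1 carries the difluoromethyl group and the carbonyl oxygen O7, C6 links C1 to C2, and C2 is the central ketene carbon bearing O5. In partner B, C4 carries the methyl group and C8 is the terminal carbon with its hydrogen. Two bonds form, O7-C4 and C2-C8, and they close a six-membered ring of O7, C1, C6, C2, C8 and C4. In the drawn product, C1-C6 gains double-bond character, O7-C1 drops to a single bond, C6-C2 drops to a single bond, and the triple bond C4-C8 becomes a double bond.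

The forecaster reasoned that C2 would be strongly electrophilic and that the difluoromethyl group on C1 would draw further electron density out of the four-atom unit. It expected the methyl group on C4 to push electron density toward C8 and to stabilise positive character at C4. It reasoned that C8 should attack C2 first, and that O7 should close onto C4 afterward. The forecaster pictured a transition state with the carbon-carbon bond well advanced and the carbon-oxygen bond still long. The forecaster argued that bending the linear alkyne would cost energy, and it reasoned that the substituents on both partners would keep the barrier from being high. The forecaster expected a strongly exothermic step, and it concluded that the transition state should therefore sit early on the path.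

What does the saddle point look like? The optimised structure has C2-C8 measuring 1.98 Å at the transition state.

The forecast of 2.05 Å for C2-C8 came out 0.07 Å too long, which counts as a hit.

On the oxygen side, the same structure has O7-C4 measuring 2.36 Å.

The forecast of 2.45 Å for O7-C4 came out 0.09 Å too long, which counts as a hit.

In the finished ring the calculation gives C2-C8 measuring 1.47 Å at the product end of the path and O7-C4 measuring 1.36 Å.

How far have the bonds come at the saddle point? The charges are IAO charges and the bond orders are of Wiberg's kind, in the IAO basis, at B3LYP-D3(BJ)/def2-SVP. The new bonds appear there as C2-C8 with a bond order of 0.40 at the transition state and O7-C4 with a bond order of 0.11. The framework shows C1-C6 with a bond order of 1.25, O7-C1 with a bond order of 1.63 and C6-C2 with a bond order of 1.39. Beside these stand C4-C8 with a bond order of 2.44 and O5-C2 with a bond order of 1.92. Expressed as progress, C2-C8 has made 37% of its change in bond order, and O7-C4 has made 11% of its change in bond order. On average the two forming bonds stand at 24% of their change in bond order.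

The blind forecast that the transition state would be early holds: this is an early transition state.

As for the sequence, along the path C2-C8 changes before O7-C4, and the path runs in one stage.

The energies and orbitals remain. Energies are given in electronic energy at B3LYP-D3(BJ)/def2-TZVP//B3LYP-D3(BJ)/def2-SVP in the gas phase, unless something else is named, and a barrier is counted from the separated molecules. Partner A brings the HOMO of partner A at -7.7 eV at B3LYP-D3(BJ)/def2-SVP and the LUMO of partner A at -2.1 eV at B3LYP-D3(BJ)/def2-SVP. Partner B brings the HOMO of partner B at -7.3 eV at B3LYP-D3(BJ)/def2-SVP and the LUMO of partner B at 1.3 eV at B3LYP-D3(BJ)/def2-SVP. The gap from the HOMO of partner A to the LUMO of partner B at B3LYP-D3(BJ)/def2-SVP, 9.0 eV, is larger than the gap from the HOMO of partner B to the LUMO of partner A at B3LYP-D3(BJ)/def2-SVP, 5.3 eV.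

What happens to the charge at the saddle point? Partner B has given up 0.24 e of charge at the transition state, and partner A has taken up 0.24 e of charge at the transition state.

The drawn step as a whole has a reaction energy in electronic energy between the separate, relaxed molecules of the two sides at B3LYP-D3(BJ)/def2-TZVP//B3LYP-D3(BJ)/def2-SVP in the gas phase that comes to -55.5 kcal/mol. On the cost of deforming the two partners, the electronic distortion energy of partner B at B3LYP-D3(BJ)/def2-SVP in the gas phase, 9.3 kcal/mol, is smaller than that of partner A, 19.4 kcal/mol. For the full balance at the saddle point, the 19.4 kcal/mol of electronic energy to distort partner A, the 9.3 kcal/mol of electronic energy to distort partner B and the electronic interaction energy of -17.4 kcal/mol between them add up to the barrier of 11.3 kcal/mol in electronic energy above the separated molecules at B3LYP-D3(BJ)/def2-SVP in the gas phase.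

Last comes the height of the barrier itself: the barrier in electronic energy above the separated molecules in the gas phase, always with the saddle point and the minima on both sides as optimised at B3LYP-D3(BJ)/def2-SVP, comes to 11.3 kcal/mol at B3LYP-D3(BJ)/def2-SVP, 15.1 kcal/mol at B3LYP/6-31G(d), 15.8 kcal/mol at M06-2X/6-31G(d), 17.6 kcal/mol at ωB97X-D/6-311+G(d,p) and 14.6 kcal/mol at B3LYP-D3(BJ)/def2-TZVP.

The blind forecast of 22.0 kcal/mol for the barrier in electronic energy above the separated molecules at B3LYP-D3(BJ)/def2-TZVP//B3LYP-D3(BJ)/def2-SVP in the gas phase came out 7.4 kcal/mol too high.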